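What the forecaster could see was the pair of drawn structures, the list of bonds that change, and the level and medium at which an answer was wanted. What it could not see was any computed length, bond order or energy. The structures themselves say a good deal. Partner A is `[CH2:8]=[CH:1][CH2:9][B:6]1OCCO1`, which bears C1, B6, C8 and C9, and partner B is `C[CH:5]=[O:2]`, which bears O2 and C5. The reaction as labelled is `C1CO[B:6]([CH2:9][CH:1]=[CH2:8])O1.C[CH:5]=[O:2]>>C[C@H:5]([CH2:8][CH:1]=[CH2:9])[O:2][B:6]1OCCO1`. In partner A the boron carries an allyl group and is part of a five-membered ring with two oxygen atoms. In the product `[CH2:9]=[CH:1][CH2:8][C@@H:5](C)[O:2][B:6]1OCCO1` the allyl group is attached to the former carbonyl carbon through its other end. C8-C5 forms, B6-O2 forms, and C9-B6 breaks. C1-C9 rises to a double bond, C8-C1 drops to a single bond, and O2-C5 drops to a single bond. The reacting atoms close a ring of six atoms at the transition state, in a chair shape.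

From this the forecaster reasoned toward two lengths, a barrier and a position of the saddle point. The forecaster argued that bonding between boron and oxygen is strong and forms readily, so that contact should already be short at the saddle point. The carbon-carbon contact was expected to trail, at a separation the forecaster thought typical of two trigonal carbons meeting through a chair. For the barrier, the forecaster reasoned that the two ring oxygens dampen the boron and that the aldehyde is a simple one without activation, so the cost should be moderate. The forecaster assumed that, counted from the complex, this cost would come from organising the chair and from breaking the bond between boron and carbon. Weighing an advanced boron-oxygen bond against a moderate carbon-carbon bond, the forecaster concluded that the transition state would be central.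

The geometry comes first. The optimised saddle point has a C8-C5 distance of 2.29 Å at the transition state, against a C8-C5 distance of 1.54 Å at the product end of the path. The blind forecast of 2.25 Å for C8-C5 at the transition state was 0.04 Å too short, which counts as a hit. The second new contact appears as a B6-O2 distance of 1.56 Å, and it ends as a B6-O2 distance of 1.35 Å at the product end of the path. On this length, the blind forecast of 1.60 Å for B6-O2 at the transition state was 0.04 Å too long, which counts as a hit. The breaking bond shows a C9-B6 distance of 1.71 Å, having started from a C9-B6 distance of 1.58 Å at the reactant end of the path.

Lengths alone do not tell how far each bond has come, and a convention is needed for that: bond orders are Wiberg bond orders in the IAO basis and charges are IAO charges, at B3LYP-D3(BJ)/def2-SVP. By this measure B6-O2 stands at 58% of its change in bond order at the transition state, while C8-C5 stands at 29% of its change in bond order and C9-B6 stands at 27% of its change in bond order. In the calculation B6-O2 is further along than C8-C5 at the transition state, and at the transition state, B6-O2 is further along than C9-B6. Over the set, the three forming and breaking bonds have made 38% of their change in bond order on average at the transition state. As to where the saddle point lies, the blind forecast that the transition state would be central does not hold: the saddle point is early.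

The energies remain, and their convention has to be fixed beforehand: barriers are counted from the complex of the two partners; unless something else is named they are given in free energy (harmonic, 1 M), in the gas phase, at ωB97X-D/def2-TZVP//B3LYP-D3(BJ)/def2-SVP. The path between its two minima carries a reaction energy of -23.9 kcal/mol in free energy (harmonic, 1 M) between the minima at the two ends of the path at ωB97X-D/def2-TZVP//B3LYP-D3(BJ)/def2-SVP in the gas phase. The choice of functional and basis set matters for the climb: the barrier in free energy (harmonic, 1 M) above the complex of the two partners in the gas phase, always with the saddle point and the minima on both sides as optimised at B3LYP-D3(BJ)/def2-SVP, comes to 16.5 kcal/mol at B3LYP-D3(BJ)/def2-SVP, 19.1 kcal/mol at B3LYP/6-31G(d), 19.1 kcal/mol at M06-2X/6-311+G(d,p), 15.8 kcal/mol at M06-2X/6-31G(d) and 21.7 kcal/mol at ωB97X-D/def2-TZVP. Against the final entry of that series, the blind forecast of 16.0 kcal/mol for the barrier in free energy (harmonic, 1 M) above the complex of the two partners at ωB97X-D/def2-TZVP//B3LYP-D3(BJ)/def2-SVP in the gas phase was 5.7 kcal/mol too low.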